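`C[C:8](=O)[O:4]/[C:2](C)=[N:6]/C1CCC1`

The bonds to make and break are N6-C8 and O4-C8, in this step: `C[C:8](=O)[O:4]/[C:2](C)=[N:6]/C1CCC1>>C[C:8](=O)[N:6](C1CCC1)[C:2](C)=[O:4]`. The step drawn here, read from left to right, is a Mumm rearrangement. In the reactant, C2 carries a methyl group, a double bond to N6 and a single bond to O4. N6 has one further neighbour, the cyclobutyl group, a four-membered carbon ring attached through one of its ring carbons. O4 bridges C2 and C8. C8 is the carbon of an acetyl group: it bears a methyl group, a double bond to an unlabelled oxygen and the single bond to O4. In the step, N6-C8 forms and O4-C8 breaks. C2-O4 rises to a double bond and C2-N6 drops to a single bond. The product's N6 bears two acetyl groups as well as the cyclobutyl group, one through C2 and one through C8, and O4 is now the carbonyl oxygen on C2. B3LYP-D3(BJ)/def2-SVP, gas phase, for energies, geometries and harmonic frequencies alike; in this class one molecule passes through the saddle point, and both barriers count from the reactant at its lowest located minimum. To the electronic barrier is added the change in zero-point energy, the energy that a molecule's vibrations keep even at absolute zero. -0.9 kcal/mol: that is the correction of this step, whose barrier is 17.7 kcal/mol in electronic energy and 16.8 kcal/mol with zero-point energy. The corrections of 155 counted steps of the class have a median of -0.8 kcal/mol; four fifths lie from -1.1 kcal/mol to -0.6 kcal/mol; the step told here lies inside that range. With 0.8 kcal/mol taken off, the electronic barrier met the barrier with zero-point energy within 0.3 kcal/mol in at least four of five counted steps; the same serves for a further step of the class. Tried on this step: 17.7 kcal/mol with 0.8 kcal/mol taken off comes to 16.9 kcal/mol; the calculation gives 16.8 kcal/mol: 0.1 kcal/mol off, inside the margin.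

How often such an estimate holds was counted on some computed cases of the class; for further cases it may hold less often.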